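Bonds to make and break in `N[C:7](=O)[C:2](=O)C/[CH:5]=[CH:1]\N>>N[C:7](=O)[CH:1](N)[CH:5]1C[C:2]1=O`: C7-C1 and C2-C5 form, C7-C2 breaks, and C1-C5 drops to a single bond. Start with the left side. C7 is the carbon of the primary amide, and it is bonded to the ketone carbon C2, so the two carbonyl groups stand side by side. C2 carries a methylene group, that methylene is joined to C5, and C5 is double-bonded to C1, which bears an amino group.

Now read the right side. The amide carbon C7 has changed partner and is bonded to C1, which holds both the amino group and the amide. C2 has kept its oxygen and its methylene and is bonded to C5, so a ring of three carbons closes: C2, C5 and the methylene carbon. That ring is a cyclopropanone, with C1 attached to it at C5. Both nitrogens stay on their carbons, and both carbonyl oxygens stay on theirs. No reagent appears on either side: one molecule rearranges its carbon skeleton.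

Anyone planning this step has a few plain questions. How high is the climb? Where on the path does the transition state lie? Is there an intermediate on the way? And do the three bonds change together or one after the other? At the transition state the reacting atoms C7, C1, C5 and C2 form a ring of four atoms, and the edges of that ring are the thing to watch.

A word on the conventions: unless something else is named, an energy here is an electronic energy at B3LYP-D3(BJ)/def2-SVP in the gas phase, and a barrier is counted from the minimum at the reactant end of the path. Also, the bond orders are of Wiberg's kind, in the IAO basis.

Begin with the three bonds on the list, C7-C1, C2-C5 and C7-C2, and where their atoms stand. At 1% of the stretch of the path in which the bonds change the electronic energy at B3LYP-D3(BJ)/def2-SVP in the gas phase is 18.8 kcal/mol above the minimum at the reactant end of the path, with C7-C1 at 2.84 Å (bond order 0.01), C2-C5 at 2.05 Å (0.17), C7-C2 at 1.57 Å (0.88).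

Next, turn to the top of the path and the four-atom ring. The transition state lies at 61% of the stretch of the path in which the bonds change, and judged by how far the bond changes have come, the transition state is central. The climb comes out as a barrier in electronic energy above the minimum at the reactant end of the path at B3LYP-D3(BJ)/def2-SVP in the gas phase that comes to 79.7 kcal/mol. Right beside it stands a barrier in electronic energy above the minimum at the reactant end of the path at ωB97M-V/def2-TZVP//B3LYP-D3(BJ)/def2-SVP in the gas phase that comes to 81.6 kcal/mol.

Is there a stop on the way? The path has a single stage.

That leaves the sequence of the bonds. Along the path C2-C5 changes before C7-C1, and along the path C2-C5 changes before C7-C2. Bond by bond, C2-C5 is half changed at 36% of the stretch of the path in which the bonds change, C7-C2 is half changed at 54% of that stretch, and C7-C1 is half changed at 72% of that stretch.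

Now look again at the same three bonds, at a point on the product side of the path. At 75% of the stretch of the path in which the bonds change the electronic energy at B3LYP-D3(BJ)/def2-SVP in the gas phase is 74.4 kcal/mol above the minimum at the reactant end of the path, with C7-C1 at 2.12 Å (bond order 0.49), C2-C5 at 1.48 Å (0.91), C7-C2 at 2.30 Å (0.13). At 75% of that stretch the path is not yet at its end: the energy there lies 42.1 kcal/mol above the minimum at the product end of the path. The step carries a reaction energy in electronic energy between the minima at the two ends of the path at B3LYP-D3(BJ)/def2-SVP in the gas phase that comes to 32.3 kcal/mol.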